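Bonds to make and break in `CCCC(C)(C)[C:9]#[CH:1].C[B:6](Cl)[Cl:2]>>CCCC(C)(C)/[C:9](=[CH:1]/[B:6](C)Cl)[Cl:2]`: C1-B6 and C9-Cl2 form, B6-Cl2 breaks. As drawn, from left to right, this step is a haloboration of an alkyne, boron and the halogen adding to one side over four centres.

Reading the atoms off the drawing: C1 is the terminal alkyne carbon and keeps its hydrogen. C9 is the inner alkyne carbon, joined to a quaternary carbon that carries two methyl groups and a propyl chain. That whole alkyl part stays as drawn on both sides. B6 begins with a methyl group and two chlorines. Cl2 is one of those chlorines and ends up on C9, while B6 keeps the methyl group and the other chlorine and takes on C1. C1-C9 drops to a double bond.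

The saddle point of this step and the minima on both sides were optimised at B3LYP-D3(BJ)/def2-SVP. Every other level in these notes is a single point on those structures. So two things are open. How high is the saddle point at the level of its own geometry? And what does each other level do to that number, on the same structures? Reminder for my later self: a barrier is always a barrier at some named level, so the level stays beside every number. Unless something else is named, barriers are counted from the separated molecules and given in electronic energy, in the gas phase, at B3LYP-D3(BJ)/def2-SVP.

Shifts go down on the page ahead of the barriers, one level at a time, with the reference fixed. With B3LYP-D3(BJ)/def2-SVP as the reference, M06-2X/6-311+G(d,p)//B3LYP-D3(BJ)/def2-SVP gives a barrier, counted from the separated molecules, that is 5.0 kcal/mol higher, in electronic energy in the gas phase. For the next level in line, with B3LYP-D3(BJ)/def2-SVP as the reference, PBE0-D3(BJ)/def2-SVP//B3LYP-D3(BJ)/def2-SVP gives a barrier, counted from the separated molecules, that is 2.9 kcal/mol lower, in electronic energy in the gas phase. And for the last one, with B3LYP-D3(BJ)/def2-SVP as the reference, ωB97X-D/def2-SVP//B3LYP-D3(BJ)/def2-SVP gives a barrier, counted from the separated molecules, that is 2.6 kcal/mol higher, in electronic energy in the gas phase. Note for later: each of those three shifts is a difference against the same reference, on the same structures.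

Now the barriers themselves, reference first, then the levels in the order of the shifts. The saddle point as optimised has a 6.3 kcal/mol barrier in electronic energy above the separated molecules at B3LYP-D3(BJ)/def2-SVP in the gas phase. The first single point assigns it an 11.3 kcal/mol barrier in electronic energy above the separated molecules at M06-2X/6-311+G(d,p)//B3LYP-D3(BJ)/def2-SVP in the gas phase. The second assigns it a 3.4 kcal/mol barrier in electronic energy above the separated molecules at PBE0-D3(BJ)/def2-SVP//B3LYP-D3(BJ)/def2-SVP in the gas phase. The third assigns it an 8.9 kcal/mol barrier in electronic energy above the separated molecules at ωB97X-D/def2-SVP//B3LYP-D3(BJ)/def2-SVP in the gas phase.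

The far end of the step is still open: what is the energy of `CCCC(C)(C)/C(Cl)=C/B(C)Cl` against `C#CC(C)(C)CCC` and `CB(Cl)Cl`, each relaxed on its own, at these four levels? The step comes with a -21.3 kcal/mol reaction energy in electronic energy between the separate, relaxed molecules of the two sides at B3LYP-D3(BJ)/def2-SVP in the gas phase. On the single points, in the same order, it comes with a -16.6 kcal/mol reaction energy in electronic energy between the separate, relaxed molecules of the two sides at M06-2X/6-311+G(d,p)//B3LYP-D3(BJ)/def2-SVP in the gas phase. Next comes a -24.6 kcal/mol reaction energy in electronic energy between the separate, relaxed molecules of the two sides at PBE0-D3(BJ)/def2-SVP//B3LYP-D3(BJ)/def2-SVP in the gas phase. Last comes a -20.5 kcal/mol reaction energy in electronic energy between the separate, relaxed molecules of the two sides at ωB97X-D/def2-SVP//B3LYP-D3(BJ)/def2-SVP in the gas phase.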